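A: In `CC(=O)O[C:1]1=[CH:9][C@H:6](C)[O:5]1>>CC(=O)O[C:1](/[CH:9]=[CH:6]/C)=[O:5]`, the one bond that has to break is O5-C6, and no bond has to form. Three further bonds change their order. O5-C1 rises to a double bond. C9-C6 rises to a double bond. C1-C9 drops to a single bond.

B: What else do the drawn structures tell us?

A: The reactant holds a four-membered ring with one oxygen in it. C1 bears the acetoxy group, and C6 bears the methyl group and one hydrogen. C6 is a stereocentre as drawn. In the product the ring is gone: O5 is the carbonyl oxygen on C1, the acetoxy group remains on C1, and the double bond between C9 and C6 is drawn trans.

B: What class of step is this?

A: The step drawn here, read from left to right, is a four-electron ring opening of a 2H-oxete.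

B: Then what is open? How high is the barrier on this path? Where, on the stretch in which the bonds change, does the transition state lie? In how many stages do the bonds change? And what becomes of O5-C6 along the way?

A: We need two conventions for all of that. Energies are given in electronic energy at B3LYP-D3(BJ)/def2-SVP in the gas phase, unless something else is named, and a barrier is counted from the minimum at the reactant end of the path. By bond order is meant the Wiberg bond order in the IAO basis, by charge the IAO charge.

B: Begin at the low end of the climb. How long is O5-C6 there, and what is its bond order?

A: In the calculation, 5% into the stretch of the path in which the bonds change, the electronic energy at B3LYP-D3(BJ)/def2-SVP in the gas phase stands at 8.2 kcal/mol above the minimum at the reactant end of the path; O5-C6 is 1.63 Å long (bond order 0.81).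

B: Now the top of the climb. How high does it stand?

A: The calculation gives a 19.2 kcal/mol barrier in electronic energy above the minimum at the reactant end of the path at B3LYP-D3(BJ)/def2-SVP in the gas phase, with a 21.8 kcal/mol barrier in electronic energy above the minimum at the reactant end of the path at ωB97M-V/def2-TZVP//B3LYP-D3(BJ)/def2-SVP in the gas phase beside it.

B: Where does that transition state lie on the stretch?

A: The transition state comes at 53% of the stretch of the path in which the bonds change, and judged by how far the bond changes have come, the transition state is central.

B: And the number of stages?

A: Along the path the bonds change in one stage.

B: Look at O5-C6 again. Where on the stretch does it pass the midpoint of its change?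

A: O5-C6 reaches half of its change at 55% of the stretch of the path in which the bonds change.

B: Now the other side of the top. What remains of O5-C6 there, and how much energy still lies beneath that spot?

A: On that side of the saddle point, 95% into the stretch of the path in which the bonds change, the electronic energy at B3LYP-D3(BJ)/def2-SVP in the gas phase stands at 6.8 kcal/mol above the minimum at the reactant end of the path; O5-C6 is 2.25 Å long (bond order 0.12). The point at 95% of that stretch is not the path's end: its energy stands 42.1 kcal/mol above the minimum at the product end of the path. The calculation finds a reaction energy in electronic energy between the minima at the two ends of the path at B3LYP-D3(BJ)/def2-SVP in the gas phase that comes to -35.3 kcal/mol.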